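Let us start with what is drawn on the board. The reactant is `C#C[C@@H](C)OC=O`, and with labels on the reacting atoms it is `C[C@H:5]([C:3]#[CH:1])[O:7][CH:2]=O`. C5 is the carbon in the middle of things: it carries a methyl group, a hydrogen, the alkyne carbon C3 and the ester oxygen O7. C3 is triply bonded to the terminal carbon C1, which bears its own hydrogen. On the other side, O7 is joined to the formyl carbon C2, and C2 holds a carbonyl oxygen and the hydrogen H2. The products are `C=C=CC` and `O=C=O`.

Now the bonds. C1-H2 forms, C2-H2 breaks, and C5-O7 breaks. O7-C2 rises to a double bond, C5-C3 rises to a double bond, and C3-C1 drops to a double bond. If we count around, C1, C3, C5, O7, C2 and H2 make a ring of six atoms at the transition state.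

What would one expect from the drawing alone? The forecaster pictured all six atoms in one cyclic array, with the electrons expected to shift around the ring in a single pass. The forecaster reasoned that breaking the bond from C2 to H2 should be costly and that C1 should be a reluctant taker of hydrogen. It reasoned that the release of carbon dioxide and the new allene should hold the barrier in the range of thermal ester fragmentations. The forecaster thought that the methyl group on C5 would steady positive character there and that the ester oxygen would be a good leaving partner. On the sequence, the forecaster expected C5-O7 to loosen ahead of the hydrogen's arrival at C1. For the transition state, the forecaster expected a place midway, with the hydrogen in flight and the carbon-oxygen bond partly broken.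

Two conventions, and then we walk the path. For the bonds, by bond order is meant the Wiberg bond order in the IAO basis, by charge the IAO charge. For the energies, unless something else is named, an energy here is an electronic energy at B3LYP-D3(BJ)/def2-SVP in the gas phase, and a barrier is counted from the minimum at the reactant end of the path.

We begin on the reactant side and look at where H2 stands between its two carbons and at the gap between C5 and O7: 25% into the stretch of the path in which the bonds change, the electronic energy at B3LYP-D3(BJ)/def2-SVP in the gas phase stands at 32.6 kcal/mol above the minimum at the reactant end of the path; C1-H2 is 1.67 Å long (bond order 0.12), C2-H2 is 1.14 Å long (0.79), C5-O7 is 1.71 Å long (0.71).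

Next we want the same three bonds near the top of the profile. The calculation finds that the transition state lies at 49% of the stretch of the path in which the bonds change. Just beyond it, 51% into the stretch of the path in which the bonds change, the electronic energy at B3LYP-D3(BJ)/def2-SVP in the gas phase stands at 39.3 kcal/mol above the minimum at the reactant end of the path; C1-H2 is 1.44 Å long (bond order 0.37), C2-H2 is 1.28 Å long (0.54), C5-O7 is 1.89 Å long (0.44).

How do the breaking of the carbon-oxygen bond and the arrival of the hydrogen relate in time? On the sequence: the blind forecast that C5-O7 would change before C1-H2 along the path does not hold: along the path C5-O7 and C1-H2 change together. On the number of stages: the forecast that the path would run in one stage holds: along the path the bonds change in one stage.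

Where does the saddle point sit, judged by the bonds themselves? On that question, the forecast that the transition state would be central does not hold: judged by how far the bond changes have come, the transition state is early.

That leaves the height. For the top of the path the calculation gives a 39.4 kcal/mol barrier in electronic energy above the minimum at the reactant end of the path at B3LYP-D3(BJ)/def2-SVP in the gas phase. On the same geometries, the second method gives a 47.5 kcal/mol barrier in electronic energy above the minimum at the reactant end of the path at ωB97M-V/def2-TZVP//B3LYP-D3(BJ)/def2-SVP in the gas phase. On the height: the blind forecast of 37.0 kcal/mol for the barrier in electronic energy above the minimum at the reactant end of the path at B3LYP-D3(BJ)/def2-SVP in the gas phase came out 2.4 kcal/mol too low.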